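Groups first, read off the drawing. The alcohol `[CH3:8][OH:6]` is methanol: C8 carries O6 and three hydrogens, one of them H8, and O6 carries H6. C8 has no carbon neighbour at all. The imine `Cc1ccc(/[CH:5]=[N:3]/C)cc1` has C5 double-bonded to N3. C5 also carries one hydrogen and a benzene ring, and that ring has a methyl group on the ring carbon opposite the one bonded to C5. N3 carries a methyl group. The reaction as drawn: `[CH3:8][OH:6].Cc1ccc(/[CH:5]=[N:3]/C)cc1>>[CH2:8]=[O:6].Cc1ccc([CH2:5][NH:3]C)cc1`. As drawn, from left to right, this step is an uncatalysed transfer of two hydrogens from an alcohol to an imine.

The two hydrogens in play are H8, on carbon, and H6, on oxygen, and they sit on neighbouring atoms of the alcohol. H8 goes from C8 to C5: H8-C8 breaks and H8-C5 forms. H6 goes from O6 to N3: O6-H6 breaks and H6-N3 forms. C5 and N3 are the two ends of the imine double bond, and each end takes one hydrogen. C8-O6 rises to a double bond and C5-N3 drops to a single bond. That makes two bonds formed and two broken, all four of them bonds to hydrogen, plus the two bonds between heavy atoms that change order. The ring, its methyl group, the methyl group on N3 and the other two hydrogens on C8 stay as drawn. Out come formaldehyde, `C=O`, with its new double bond to oxygen, and the amine `C[NH:3][CH2:5]c1ccc(C)cc1`, where C5 now bears two hydrogens and N3 bears one.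

On geometries from B3LYP-D3(BJ)/def2-SVP throughout: electronic energies in the gas phase, with barriers from the separated molecules. Between B3LYP-D3(BJ)/def2-SVP and B3LYP-D3(BJ)/def2-TZVP this step's barrier moves by +5.1 kcal/mol: from 21.0 kcal/mol to 26.1 kcal/mol. The class's own record, 62 steps computed alike: a median move of +5.8 kcal/mol, eight of ten from +5.1 kcal/mol to +6.8 kcal/mol: this step lies at the lower edge of that span. A next step of this class computed alike: its barrier at B3LYP-D3(BJ)/def2-SVP plus the class's median, give or take 1.0 kcal/mol, is what to expect at B3LYP-D3(BJ)/def2-TZVP: it held in eight of ten or more of these steps. This step's own sum, 26.8 kcal/mol, misses its barrier at B3LYP-D3(BJ)/def2-TZVP by 0.7 kcal/mol: within the allowance; with nothing added the two barriers lie 5.1 kcal/mol apart; this step is itself among the 62 steps counted.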